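Look at what sits on the reacting atoms in `C/[C:5](C(=[OH+])[CH:9]=[CH2:1])=[CH:7]\Cl>>C[C:5]1=C(O)[CH+:9][CH2:1][C@@H:7]1Cl`. C7 carries a chlorine and a hydrogen, and C1 is a bare methylene end. C5, the neighbour of C7, carries a methyl group and the carbon of the protonated carbonyl group, and that carbon also holds C9, the neighbour of C1. Where is the formal positive charge? On the left it stands on the oxygen; on the right it stands on C9, and the oxygen is now part of a hydroxyl group. As drawn, from left to right, this step is a Nazarov cyclisation. Which bonds change? C1-C7 forms and closes the ring. C1-C9 drops to a single bond, and C5-C7 drops to a single bond, as does the carbon-oxygen bond, while the bond from C5 to the carbonyl carbon rises to a double bond. And the product? Its ring has five members.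

Three things are open. How high is the climb to the saddle point? How far does that number move from one kind of energy to the next? And from where do you start counting?

Energies are given in electronic energy at ωB97M-V/def2-TZVP//B3LYP-D3(BJ)/def2-SVP in the gas phase, unless something else is named, and a barrier is counted from the reactant at its lowest located minimum. Start with electronic energy alone: the calculation finds a barrier in electronic energy above the reactant at its lowest located minimum at ωB97M-V/def2-TZVP//B3LYP-D3(BJ)/def2-SVP in the gas phase that comes to 17.1 kcal/mol. With zero-point energy included, you are looking at a barrier in electronic energy with zero-point energy above the reactant at its lowest located minimum at ωB97M-V/def2-TZVP//B3LYP-D3(BJ)/def2-SVP in the gas phase that comes to 16.2 kcal/mol. What about enthalpy? Here you meet a barrier in enthalpy above the reactant at its lowest located minimum at ωB97M-V/def2-TZVP//B3LYP-D3(BJ)/def2-SVP in the gas phase that comes to 15.5 kcal/mol. Going from electronic energy to enthalpy at B3LYP-D3(BJ)/def2-SVP in the gas phase lowers the barrier, counted from the reactant at its lowest located minimum, by 1.6 kcal/mol.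

Now to free energy. The free energy of activation is the difference in free energy between the saddle point and the reactant, at a given temperature and standard state. The harmonic treatment arrives at a barrier in free energy (harmonic, 1 atm) above the reactant at its lowest located minimum at ωB97M-V/def2-TZVP//B3LYP-D3(BJ)/def2-SVP in the gas phase that comes to 17.3 kcal/mol. What of the low modes? Their treatment brings you to a barrier in free energy (low modes after Grimme, 1 atm) above the reactant at its lowest located minimum at ωB97M-V/def2-TZVP//B3LYP-D3(BJ)/def2-SVP in the gas phase that comes to 17.0 kcal/mol. Last comes the standard state. Changing it gives a barrier in free energy (harmonic, 1 M) above the reactant at its lowest located minimum at ωB97M-V/def2-TZVP//B3LYP-D3(BJ)/def2-SVP in the gas phase that comes to 17.3 kcal/mol. With both changes in place, you reach a barrier in free energy (low modes after Grimme, 1 M) above the reactant at its lowest located minimum at ωB97M-V/def2-TZVP//B3LYP-D3(BJ)/def2-SVP in the gas phase that comes to 17.0 kcal/mol.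

So far every count has started from the reactant at its lowest located minimum. The minimum at the reactant end of the path is a starting point of its own. Counted from it, you find a barrier in electronic energy above the minimum at the reactant end of the path at ωB97M-V/def2-TZVP//B3LYP-D3(BJ)/def2-SVP in the gas phase that comes to 16.0 kcal/mol.

And where does the step lead? The step has a reaction energy in electronic energy between the minima at the two ends of the path at ωB97M-V/def2-TZVP//B3LYP-D3(BJ)/def2-SVP in the gas phase that comes to -5.8 kcal/mol. It also has a reaction energy in electronic energy between the minima at the two ends of the path at B3LYP-D3(BJ)/def2-SVP in the gas phase that comes to -3.2 kcal/mol.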